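Picture what the forecaster had on the desk: two drawn structures, the list of bonds that change, and the name of the method. No energy, no distance, no geometry of any saddle point. You are in the same position for the next few minutes, so look at the drawing with me.

The reactant is `C1=N[C@H]2C[C@H:7]2[CH2:4][O:9]1`, a six-membered ring that contains an oxygen and a nitrogen, fused to a cyclopropane. C4 sits in the six-membered ring between O9 and the cyclopropane carbon C7, and it carries H4. The product is `C(=N/C1C[CH2:7]1)/[O+:9]=[CH-:4]`. What has to happen? C7-C4 breaks, and that opens the six-membered ring. C4-H4 breaks and C7-H4 forms, so the hydrogen moves from one carbon to its neighbour. The three reacting atoms C4, H4 and C7 make a ring of three atoms at the transition state. In the drawn product C4 keeps only O9 as a heavy neighbour and bears a negative formal charge, while O9 bears a positive one.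

How did the forecaster reason from there? The forecaster thought that the product carbon would be a carbene held up only by donation from the oxygen lone pair. It reasoned that two bonds would be given up while only one new bond was won, so the step should cost a great deal of energy. The forecaster guessed a barrier of the kind it associated with strongly energy-consuming fragmentations. The forecaster inferred that such a costly step should have a late transition state. It pictured the hydrogen past the midpoint of its journey, so that C4-H4 should be clearly stretched and C7-H4 should be close to an ordinary bond.

Now the calculation, geometry to begin with. Where is the hydrogen at the saddle point? The calculation gives 1.27 Å for C7-H4 and 1.30 Å for C4-H4 and 2.22 Å for C7-C4 at the transition state. For your bearings, the starting values are C4-H4 at 1.10 Å at the reactant end of the path and C7-C4 at 1.51 Å. On the two bonds to hydrogen, C7-H4 at the transition state, 1.27 Å, and C4-H4, 1.30 Å, are about the same.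

Distances are one view; how the bonding is shared out is another. A word on definitions: the bond orders are of Wiberg's kind, in the IAO basis and the charges are IAO charges. The calculation finds a C7-H4 bond order of 0.46 at the transition state, a C4-H4 bond order of 0.48 and a C7-C4 bond order of 0.45. What about the oxygen neighbour? The calculation gives a C4-O9 bond order of 1.17. Over the whole event, the three forming and breaking bonds have made 51% of their change in bond order on average, and the calculation puts beside this a synchronicity of 0.96 at the transition state. As for the course of the path, the path runs in one stage.

How high is the climb? One convention before the number: unless something else is named, an energy here is an electronic energy at B3LYP-D3(BJ)/def2-SVP in the gas phase, and a barrier is counted from the minimum at the reactant end of the path. The calculation gives a barrier of 91.7 kcal/mol in electronic energy above the minimum at the reactant end of the path at B3LYP-D3(BJ)/def2-SVP in the gas phase. On the far side it gives a reaction energy of 78.6 kcal/mol in electronic energy between the minima at the two ends of the path at B3LYP-D3(BJ)/def2-SVP in the gas phase.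

Now take the guesses one at a time. On the height: the blind forecast of 62.0 kcal/mol for the barrier in electronic energy above the minimum at the reactant end of the path at B3LYP-D3(BJ)/def2-SVP in the gas phase came out 29.7 kcal/mol too low. On where the saddle point lies along the way: the blind forecast that the transition state would be late does not hold: this is a central transition state. On the new bond to hydrogen: the blind forecast of 1.28 Å for C7-H4 at the transition state came out 0.01 Å too long, which counts as a hit. On the old bond to hydrogen: the forecast of 1.42 Å for C4-H4 came out 0.12 Å too long, which counts as a hit.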